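Student: the same two molecules can close the new ring in two orientations; which bonds does each orientation make, and how high is each barrier?

Start with what is drawn. The first partner is `Br[C:5]#[N+:6][O-:3]`, a chain of three reacting atoms: C5 carries the bromine, N6 sits in the middle with a formal positive charge, and O3 is the end atom with a formal negative charge. The second partner is `O=C1CCC[CH:9]=[C:8]1Cl`, a six-membered ring with a ketone group. Its ring double bond joins C8 and C9. C8 bears the chlorine and is the neighbour of the carbonyl carbon; C9 bears a hydrogen and is joined to a ring methylene.

Now the fork. On path 2 the bonds C5-C8 and O3-C9 form, and the product is `O=C1CCC[C@H:9]2[O:3][N:6]=[C:5](Br)[C@@:8]12Cl`. On path 1 the bonds C5-C9 and O3-C8 form, and the product is `O=C1CCC[C@H:9]2[C:5](Br)=[N:6][O:3][C@@:8]12Cl`. On either path the reacting atoms form a ring of five atoms at the transition state, and in either product C8 has four substituents other than hydrogen. What differs is which end of the three-atom chain meets which alkene carbon.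

Someone who saw only these structures made a forecast. The forecaster reasoned that the carbonyl and the chlorine polarise the double bond and that the empty orbital of the enone should weigh mainly on C9. It reasoned that the carbon end of the three-atom chain should pair well with that position (probably a mistake, since the nucleophilic end of such a chain is the oxygen). The forecaster argued that space should point the same way. It reasoned that the bromine-bearing carbon would find scant room at the substituted C8 and that the small oxygen would find room enough there. The forecaster expected that path 1 would have the lower barrier, by a moderate margin.

A word on conventions before any energy: what follows is electronic energy at ωB97M-V/def2-TZVP on geometries from B3LYP-D3(BJ)/def2-SVP in the gas phase wherever nothing else is named, with each barrier counted from the separated molecules. On the ordering of the two, the blind forecast that path 1 would have the lower barrier does not hold: the barrier in electronic energy above the separated molecules at ωB97M-V/def2-TZVP//B3LYP-D3(BJ)/def2-SVP in the gas phase on path 1, 11.8 kcal/mol, is higher than that on path 2, 8.9 kcal/mol. As for the size of the difference, the blind forecast of 4.0 kcal/mol for the gap by which path 1 would lie below the other, both barriers taken in electronic energy above the separated molecules at ωB97M-V/def2-TZVP//B3LYP-D3(BJ)/def2-SVP in the gas phase, came out 6.9 kcal/mol too large.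

Put side by side, the barrier in electronic energy above the separated molecules at ωB97M-V/def2-TZVP//B3LYP-D3(BJ)/def2-SVP in the gas phase of path 2 lies 2.9 kcal/mol below that of path 1. By that count, path 2 is favoured over path 1, of the paths computed.

Next, what the two transition states look like from inside. For that we follow the bonds, and the bond orders are of Wiberg's kind, in the IAO basis, at B3LYP-D3(BJ)/def2-SVP. Regarding position along the reaction, the transition state is early in both paths. Take path 2 by itself: C5-C8 has covered 26% of the way to its product bond order at the transition state of path 2, and O3-C9 has covered 28% of the way to its product bond order. The calculation's reading of this pair is that at the transition state of path 2, O3-C9 and C5-C8 are about equally far along. Turn to path 1: C5-C9 has covered 33% of the way to its product bond order at the transition state of path 1, while O3-C8 has covered 16% of the way to its product bond order. Here C5-C9 is further along than O3-C8 at the transition state of path 1.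

Two comparisons set the paths against each other. On synchronicity, the synchronicity at the transition state of path 1, 0.65, is smaller than that at the transition state of path 2, 0.96. As to the mean progress of the two new bonds, the mean share of their change in bond order that the two forming bonds have made at the transition state of path 1, 24%, and that at the transition state of path 2, 27%, are about the same.

You may also ask where each path ends up in energy. For the products, the reaction energy in electronic energy between the separate, relaxed molecules of the two sides at ωB97M-V/def2-TZVP//B3LYP-D3(BJ)/def2-SVP in the gas phase on path 2, -51.2 kcal/mol, is higher than that on path 1, -53.8 kcal/mol.

Finally, a look at the barriers with the method that supplied the geometries: the barrier in electronic energy above the separated molecules at B3LYP-D3(BJ)/def2-SVP in the gas phase on path 1, 6.1 kcal/mol, is higher than that on path 2, 4.4 kcal/mol.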